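I start with the drawing: `CC[C:5](=[O:4])[C:9](C1CC1)([O-:3])[CH:2]1CC1>>CC[C@:5]([O-:4])([C:9](C1CC1)=[O:3])[CH:2]1CC1`. On the left, C9 carries the charged oxygen O3 and two cyclopropyl rings. One of these rings is bonded to C9 through its carbon C2. Each ring has three carbons. Next door sits C5, a carbonyl carbon with O4 double-bonded to it and an ethyl group as its other substituent. C9 and C5 bear no hydrogen, and C2 bears one. On the right, C5 holds O4, the ethyl group, C9 and the ring that carries C2. C9 is now a carbonyl carbon with O3 and the remaining ring. The negative charge has moved from O3 to O4.

The step drawn here, read from left to right, is an alpha-ketol rearrangement of an alkoxide, a carbon group passing from the carbinol carbon to the carbonyl carbon.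

Now I list the changes. C2-C5 forms. C9-C2 breaks. O3-C9 rises to a double bond. C5-O4 drops to a single bond. The ring that holds C2 stays whole as drawn, and the ethyl group stays on C5.

I need two conventions to follow this path. By bond order is meant the Wiberg bond order in the IAO basis, by charge the IAO charge. Unless something else is named, an energy here is an electronic energy at B3LYP-D3(BJ)/ma-def2-SVP (with p functions on hydrogen) in a conductor-like polarizable continuum model of water and a barrier is counted from the minimum at the reactant end of the path; the geometries were optimised in that medium too.

I follow C2, the atom that changes partners, and I watch its contacts to C5 and C9. 25% of the way along the stretch of the path in which the bonds change, the electronic energy at B3LYP-D3(BJ)/ma-def2-SVP (with p functions on hydrogen) in a conductor-like polarizable continuum model of water lies 11.8 kcal/mol above the minimum at the reactant end of the path; C2-C5 measures 2.26 Å (bond order 0.11), C9-C2 measures 1.77 Å (0.73).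

Where does the transition state lie? The transition state lies at 51% of the stretch of the path in which the bonds change. How high does it stand? The calculation gives a barrier of 18.4 kcal/mol at B3LYP-D3(BJ)/ma-def2-SVP (with p functions on hydrogen) in a conductor-like polarizable continuum model of water, in electronic energy, above the minimum at the reactant end of the path. Beside that comes a barrier of 21.1 kcal/mol at ωB97M-V/def2-TZVP//B3LYP-D3(BJ)/ma-def2-SVP (with p functions on hydrogen) in a conductor-like polarizable continuum model of water, in electronic energy, above the minimum at the reactant end of the path.

How far have the two bonds at C2 moved at that saddle point? At the transition state the two forming and breaking bonds stand, on average, at 48% of their change in bond order; under 40% counts as early and over 60% as late, so it is central; the per cent of the stretch measures something else, the place on the way. Which of the two has moved further there? At the transition state, C9-C2 is further along than C2-C5.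

Do C2-C5 and C9-C2 change together, or one after the other? Along the path C2-C5 lags behind C9-C2. C9-C2 has made half of its change by 43% of the stretch of the path in which the bonds change, and C2-C5 has made half of its change by 63% of that stretch. Along the path the bonds change in one stage.

I return to C2 and read its contacts to C5 and C9 again. 73% of the way along the stretch of the path in which the bonds change, the electronic energy at B3LYP-D3(BJ)/ma-def2-SVP (with p functions on hydrogen) in a conductor-like polarizable continuum model of water lies 13.3 kcal/mol above the minimum at the reactant end of the path; C2-C5 measures 1.87 Å (bond order 0.62), C9-C2 measures 2.22 Å (0.15).

From the point at 73% of that stretch the energy has 15.9 kcal/mol yet to fall to the minimum at the product end of the path. In the calculation, the step has a reaction energy of -2.6 kcal/mol at B3LYP-D3(BJ)/ma-def2-SVP (with p functions on hydrogen) in a conductor-like polarizable continuum model of water, in electronic energy, between the minima at the two ends of the path.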